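`CCC[S:4][O:2][CH2:8][C:5]#[C:9]C(=O)OC`

Notes to self on this step. Read the groups off the drawing: S4 carries a propyl chain and is bonded to O2, O2 is bonded to the methylene carbon C8, C8 sits on the alkyne carbon C5, and the other alkyne carbon, C9, carries the methyl ester.

The step as drawn: `CCC[S:4][O:2][CH2:8][C:5]#[C:9]C(=O)OC>>CCC[S@@:4](=[O:2])[C:9](C(=O)OC)=[C:5]=[CH2:8]`.

As drawn, from left to right, this step is a [2,3]-sigmatropic rearrangement of a propargylic sulfenate to an allenyl sulfoxide.

C9-S4 forms and C8-O2 breaks. C5-C8 rises to a double bond, and so does O2-S4. C9-C5 is drawn triple on the left and double on the right. The reacting atoms S4, O2, C8, C5 and C9 form a ring of five atoms at the transition state.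

The forecaster reasoned that the sulfur-oxygen link of the sulfenate would be weak and high in energy. It reasoned that a strong sulfinyl group should replace it, and that this gain would pull the step downhill. The forecaster expected some cost from trading the alkyne for an allene. It judged that the carbon-oxygen bond lost at C8 would be stronger than the carbon-sulfur bond gained at C9. The forecaster argued that the sulfur-oxygen gain would outweigh both costs. The forecaster mistakenly reasoned that the ester would make C9 electrophilic (it in fact makes the far alkyne carbon, C5, the electrophilic one), and inferred from that premise that the sulfur lone pair should reach C9 readily. The ester should also stabilise the product by conjugation with the allene. The forecaster pictured a compact transition state with little charge separation. It concluded that good overlap through the alkyne should keep the barrier down.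

How high is the climb, then? One convention for these notes: unless something else is named, an energy here is an electronic energy at ωB97M-V/def2-TZVP on geometries from B3LYP-D3(BJ)/def2-SVP in the gas phase, and a barrier is counted from the reactant at its lowest located minimum. The saddle point sits at a barrier of 13.1 kcal/mol in electronic energy above the reactant at its lowest located minimum at ωB97M-V/def2-TZVP//B3LYP-D3(BJ)/def2-SVP in the gas phase.

The blind forecast of 17.0 kcal/mol for the barrier in electronic energy above the reactant at its lowest located minimum at ωB97M-V/def2-TZVP//B3LYP-D3(BJ)/def2-SVP in the gas phase was 3.9 kcal/mol too high.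

Now the spread over levels. Keeping the structures of the saddle point and of the minima on both sides as B3LYP-D3(BJ)/def2-SVP gave them, the barrier in electronic energy above the reactant at its lowest located minimum in the gas phase is 16.9 kcal/mol at B3LYP-D3(BJ)/def2-SVP, 17.0 kcal/mol at B3LYP/6-31G(d), 14.7 kcal/mol at B3LYP-D3(BJ)/6-31G(d), 16.4 kcal/mol at M06-2X/def2-TZVP and 13.1 kcal/mol at ωB97M-V/def2-TZVP.

Next, shift by shift. To start, in electronic energy in the gas phase, the change from B3LYP-D3(BJ)/def2-SVP to B3LYP/6-31G(d)//B3LYP-D3(BJ)/def2-SVP moves the barrier, counted from the reactant at its lowest located minimum, by 0.1 kcal/mol, which counts as about the same. Then, in electronic energy in the gas phase, the change from B3LYP-D3(BJ)/def2-SVP to B3LYP-D3(BJ)/6-31G(d)//B3LYP-D3(BJ)/def2-SVP lowers the barrier, counted from the reactant at its lowest located minimum, by 2.2 kcal/mol. And for the third, in electronic energy in the gas phase, the change from B3LYP-D3(BJ)/def2-SVP to M06-2X/def2-TZVP//B3LYP-D3(BJ)/def2-SVP moves the barrier, counted from the reactant at its lowest located minimum, by 0.5 kcal/mol, which counts as about the same.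

Now for where the step leads. The step has a reaction energy of -6.8 kcal/mol in electronic energy between the minima at the two ends of the path at ωB97M-V/def2-TZVP//B3LYP-D3(BJ)/def2-SVP in the gas phase. It shows a reaction energy of 2.9 kcal/mol in electronic energy between the minima at the two ends of the path at B3LYP-D3(BJ)/def2-SVP in the gas phase. It also has a reaction energy of -7.2 kcal/mol in electronic energy between the separate, relaxed molecules of the two sides at ωB97M-V/def2-TZVP//B3LYP-D3(BJ)/def2-SVP in the gas phase.

The blind forecast of -22.0 kcal/mol for the reaction energy in electronic energy between the separate, relaxed molecules of the two sides at ωB97M-V/def2-TZVP//B3LYP-D3(BJ)/def2-SVP in the gas phase was 14.8 kcal/mol too low.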